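Notes on a pair of cycloadditions. Read the drawings: `[CH:4]#[N+:6][S-:3]` has a hydrogen on its terminal carbon C4, and `C[C:4]#[N+:6][S-:3]` has a methyl group on that same atom. In both, N6 stands next to C4 and S3 ends the chain at the other end. The other reactant in both is `COC[CH:9]=[C:1](C)C`, with two methyl groups on C1 and a methoxymethyl arm on C9. For the hydrogen member the whole reaction is drawn as `[CH:4]#[N+:6][S-:3].COC[CH:9]=[C:1](C)C>>COC[C@H:9]1[CH:4]=[N:6][S:3][C:1]1(C)C`, and the methyl member is the same reaction with methyl on C4. C4-C9 forms, S3-C1 forms, C9-C1 drops to a single bond, and C4-N6 drops to a double bond. The product `COC[C@H:9]1[CH:4]=[N:6][S:3][C:1]1(C)C` has a five-membered ring. The change sits directly on an atom that gains a bond, C4.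

The forecaster pictured the filled orbital of the alkene feeding the empty orbital of the dipole. The forecaster reasoned that a methyl on C4 would push electron density into the dipole and raise that empty orbital. That should weaken the interaction and leave C4 less electrophilic. The methyl should also settle the free dipole somewhat, and it would have to lean toward the methoxymethyl arm at the transition state. The forecaster concluded that both lines of argument would point the same way. It expected the hydrogen member to have the lower barrier, and it guessed a definite figure for the gap.

Barriers are counted from the separated molecules; unless something else is named they are given in electronic energy, in the gas phase, at ωB97M-V/def2-TZVP//B3LYP-D3(BJ)/def2-SVP. The blind forecast that the hydrogen member would have the lower barrier holds: the barrier in electronic energy above the separated molecules at ωB97M-V/def2-TZVP//B3LYP-D3(BJ)/def2-SVP in the gas phase for the methyl member, 10.5 kcal/mol, is higher than that for the hydrogen member, 8.8 kcal/mol. As to the size of the gap, the blind forecast of 1.5 kcal/mol for the gap by which the hydrogen member would lie below the other, both barriers taken in electronic energy above the separated molecules at ωB97M-V/def2-TZVP//B3LYP-D3(BJ)/def2-SVP in the gas phase, came out 0.2 kcal/mol too small, which counts as a hit. Between the two members, the barrier in electronic energy above the separated molecules at ωB97M-V/def2-TZVP//B3LYP-D3(BJ)/def2-SVP in the gas phase of the methyl member lies 1.7 kcal/mol above that of the hydrogen member. Beside that, the barrier in electronic energy above the separated molecules at B3LYP-D3(BJ)/def2-SVP in the gas phase for the hydrogen member, 3.4 kcal/mol, is lower than that for the methyl member, 4.7 kcal/mol.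

Now the two saddle points. A note on terms: by bond order is meant the Wiberg bond order in the IAO basis, at B3LYP-D3(BJ)/def2-SVP. On that measure, the mean share of their change in bond order that the two forming bonds have made at the transition state of the hydrogen member, 26%, and that at the transition state of the methyl member, 28%, are about the same. The transition state is early in both members.

The methyl group stands on C4. The bond to ask about next is the one that C4 makes to the alkene, C4-C9. C4-C9 at the transition state of the methyl member, 2.22 Å, is longer than that bond at the transition state of the hydrogen member, 2.18 Å. The other new bond runs from S3 to C1, at the opposite end of the chain from the changed group. S3-C1 at the transition state of the hydrogen member, 2.93 Å, is longer than that bond at the transition state of the methyl member, 2.78 Å.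

How evenly do the two forming bonds change? The two saddle points show a synchronicity of 0.85 at the transition state of the hydrogen member and a synchronicity of 0.90 at the transition state of the methyl member. The step ends in the ring, and the reaction energy in electronic energy between the separate, relaxed molecules of the two sides at ωB97M-V/def2-TZVP//B3LYP-D3(BJ)/def2-SVP in the gas phase for the hydrogen member, -53.6 kcal/mol, is lower than that for the methyl member, -50.5 kcal/mol.

And the S3-C1 distance at the transition state: does it go along with the barrier?

In this pair the lower barrier in electronic energy above the separated molecules at ωB97M-V/def2-TZVP//B3LYP-D3(BJ)/def2-SVP in the gas phase goes with the longer S3-C1 distance at the transition state.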